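What actually changes in this step, atom by atom: `CO[C:7]1=[C:9](c2ncco2)[CH2:4][S:2](=O)(=O)[CH2:1]1>>CO[C:7]([C:9](c1ncco1)=[CH2:4])=[CH2:1].O=[S:2]=O`?

Start with what sits at the atoms that react. S2 carries two oxygens and is bonded to the methylene carbons C1 and C4. C7 bears a methoxy group, and C9 bears an oxazole ring, attached through the ring carbon between its nitrogen and its oxygen. The step drawn here, read from left to right, is a cheletropic loss of sulfur dioxide from a 3-sulfolene to a diene.

The reactant `CO[C:7]1=[C:9](c2ncco2)[CH2:4][S:2](=O)(=O)[CH2:1]1` is a five-membered ring of one sulfur atom and four carbon atoms. Its one carbon-carbon double bond in that ring lies between C9 and C7. On the product side stand two separate molecules: the open-chain diene `[CH2:1]=[C:7](OC)[C:9](=[CH2:4])c1ncco1` and sulfur dioxide `O=[S:2]=O`, whose sulfur is S2. Two bonds are gone: C4-S2 breaks and C1-S2 breaks. No new bond joins atoms that were apart in the reactant. Among the carbons, C4-C9 rises to a double bond, C7-C1 rises to a double bond, and C9-C7 drops to a single bond. In the diene, C1 and C4 are the two methylene ends, each with two hydrogens, and C7 and C9 are the inner carbons.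

The comparison is of electronic energies in the gas phase; one set of geometries, optimised at B3LYP-D3(BJ)/def2-SVP, serves both levels; by reaction energy is meant the difference between the separate, relaxed molecules of the two sides. For this step the calculation gives a reaction energy of -0.6 kcal/mol at B3LYP/def2-SVP and of 6.6 kcal/mol at B3LYP-D3(BJ)/def2-SVP; that is a shift of +7.2 kcal/mol; so the reaction energy changes sign with the level. Within the class, over 493 counted steps, the shift has a median of +7.6 kcal/mol, eight of ten from +6.3 kcal/mol to +10.1 kcal/mol; this step, one of those counted, lies inside that span. With a further step of this class in hand, the class's rule gives that step's reaction energy at B3LYP-D3(BJ)/def2-SVP as the one at B3LYP/def2-SVP plus 7.6 kcal/mol, give or take 2.5 kcal/mol, as far as that span reaches from the median; that margin is on the change of level alone. For this step the rule yields -0.6 kcal/mol plus 7.6 kcal/mol, that is 7.0 kcal/mol, where B3LYP-D3(BJ)/def2-SVP gives 6.6 kcal/mol, 0.4 kcal/mol away, inside the margin. Oxidised sulfur needs a larger basis than def2-SVP. On the same geometries the more reliable ωB97M-V/def2-TZVP gives this step a reaction energy of +15.6 kcal/mol.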